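I begin with what is drawn. The alkene partner is `CC(C)(C)[C:5]1=[CH:2]CCC1`. Its ring has five carbons and one double bond, C5 to C2. C5 carries the tert-butyl group. C2 carries a hydrogen. The two carbons of the double bond are plainly different, and that matters here. The other partner is `[N-:1]=[N+:3]=[O:9]`. That is a chain of three atoms, N1 to N3 to O9. N1 and O9 are its two ends, and each end must find a carbon.

So there is a fork. I count the ways. N1 can go to C2 with O9 going to C5, or N1 can go to C5 with O9 going to C2. That makes two ways.

One way is `[N-:1]=[N+:3]=[O:9].CC(C)(C)[C:5]1=[CH:2]CCC1>>CC(C)(C)[C@:5]12CCC[C@H:2]1[N:1]=[N:3][O:9]2`. Here O9-C5 forms and N1-C2 forms. I call it the tert-butyl-bearing carbon at oxygen path. The other way is `[N-:1]=[N+:3]=[O:9].CC(C)(C)[C:5]1=[CH:2]CCC1>>CC(C)(C)[C@:5]12CCC[C@H:2]1[O:9][N:3]=[N:1]2`. Here O9-C2 forms and N1-C5 forms. That is the tert-butyl-bearing carbon at nitrogen path. Both products hold a new ring of five atoms: C5, C2, N1, N3 and O9. In both, C5-C2 drops to a single bond and O9-N3 drops to a single bond. Each path makes one carbon-oxygen bond and one carbon-nitrogen bond. The paths differ in which carbon gets which end.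

What should the structures lead one to expect? The forecaster reasoned that the filled π orbital of the alkene would feed the empty orbital of the three-atom partner. It reasoned that N1 would carry the larger lobe of that empty orbital. The forecaster thought that the tert-butyl group would push density from C5 toward C2. That would give C2 the larger lobe of the filled orbital. The forecaster argued that large lobe should meet large lobe, and that this would bind N1 to C2 and O9 to C5. On the rival path it expected the large lobe of one partner to meet the small lobe of the other. It expected the tert-butyl group on C5 to sit more easily at the oxygen end. The forecaster expected that the tert-butyl-bearing carbon at oxygen path would have the lower barrier. It guessed a size for the gap as well.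

Time for numbers. What follows is electronic energy at ωB97M-V/def2-TZVP on geometries from B3LYP-D3(BJ)/def2-SVP in the gas phase, with each barrier counted from the separated molecules, wherever nothing else is named. Now the two barriers side by side: the blind forecast that the tert-butyl-bearing carbon at oxygen path would have the lower barrier holds: the barrier in electronic energy above the separated molecules at ωB97M-V/def2-TZVP//B3LYP-D3(BJ)/def2-SVP in the gas phase on the tert-butyl-bearing carbon at nitrogen path, 27.0 kcal/mol, is higher than that on the tert-butyl-bearing carbon at oxygen path, 25.3 kcal/mol. The blind forecast of 2.5 kcal/mol for the gap by which the tert-butyl-bearing carbon at oxygen path would lie below the other, both barriers taken in electronic energy above the separated molecules at ωB97M-V/def2-TZVP//B3LYP-D3(BJ)/def2-SVP in the gas phase, came out 0.8 kcal/mol too large, which counts as a hit.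

Now I go inside the transition states. Each has the same frame: the reacting atoms form a ring of five atoms. The transition state is early in both paths. I fix one convention before I read any atom: by bond order is meant the Wiberg bond order in the IAO basis, by charge the IAO charge, at B3LYP-D3(BJ)/def2-SVP. The two paths are about the same in the mean share of their change in bond order that the two forming bonds have made and the charge on N1, all at the transition state.

I can now state the verdict on the fork. The tert-butyl-bearing carbon at oxygen path is favoured over the tert-butyl-bearing carbon at nitrogen path, of the paths computed. In numbers, the barrier in electronic energy above the separated molecules at ωB97M-V/def2-TZVP//B3LYP-D3(BJ)/def2-SVP in the gas phase of the tert-butyl-bearing carbon at oxygen path lies 1.7 kcal/mol below that of the tert-butyl-bearing carbon at nitrogen path.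

What sets the two saddle points apart? I ask about the balance between the two forming bonds. The synchronicity at the transition state of the tert-butyl-bearing carbon at nitrogen path, 0.90, is larger than that at the transition state of the tert-butyl-bearing carbon at oxygen path, 0.81. Then I look at the oxygen end. The charge on O9 at the transition state of the tert-butyl-bearing carbon at nitrogen path, -0.30 e, is more positive than that at the transition state of the tert-butyl-bearing carbon at oxygen path, -0.33 e. Then the two alkene carbons, one path at a time. The tert-butyl-bearing carbon at oxygen path shows 0.08 e on C5 at the transition state of the tert-butyl-bearing carbon at oxygen path and -0.13 e on C2. The tert-butyl-bearing carbon at nitrogen path shows 0.02 e on C5 at the transition state of the tert-butyl-bearing carbon at nitrogen path and -0.07 e on C2.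

Does the product side differ? The reaction energy in electronic energy between the separate, relaxed molecules of the two sides at ωB97M-V/def2-TZVP//B3LYP-D3(BJ)/def2-SVP in the gas phase on the tert-butyl-bearing carbon at nitrogen path, -17.5 kcal/mol, and that on the tert-butyl-bearing carbon at oxygen path, -18.2 kcal/mol, are about the same. One last check, with the same two transition states: the barrier in electronic energy above the separated molecules at B3LYP-D3(BJ)/def2-SVP in the gas phase on the tert-butyl-bearing carbon at nitrogen path, 21.3 kcal/mol, is higher than that on the tert-butyl-bearing carbon at oxygen path, 19.5 kcal/mol.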